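The ring in which the bonds change is what we draw on the board for `COc1cccc(/[CH:7]=[N+:8](/C)[O-:3])c1.FC[C:1]#[CH:5]>>COc1cccc([C@@H:7]2[N:8](C)[O:3][CH:5]=[C:1]2CF)c1`: at the saddle point, the reacting atoms C7, N8, O3, C5 and C1 form a ring of five atoms. As drawn, from left to right, this step is a 1,3-dipolar cycloaddition of a nitrone to an alkyne.

Let us read the drawing slowly. C7 carries the aryl group with its methoxy substituent and is double-bonded to N8. N8 carries a methyl group and a formal positive charge, and O3, bonded to N8, carries a formal negative charge. In the other molecule, C1 and C5 share a triple bond; C1 carries the fluoromethyl group and C5 a hydrogen. Two bonds form, C7-C1 and O3-C5. C7-N8 drops to a single bond, and C1-C5 is drawn as a double bond on the product side.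

We have one set of structures to work with: the saddle point and the minima on both sides are optimised at B3LYP-D3(BJ)/def2-SVP, and every other level is a single point on those structures. What happens to this one barrier when we leave the geometry's own level? Which way does it shift at each of the others, and by how much? Unless something else is named, an energy here is an electronic energy at B3LYP-D3(BJ)/def2-SVP in the gas phase and a barrier is counted from the separated molecules.

We take the levels in turn by name: the one that shares its functional with the geometry's own level comes first, then the three with other functionals. Take the first of them: going from B3LYP-D3(BJ)/def2-SVP to B3LYP-D3(BJ)/6-31G(d)//B3LYP-D3(BJ)/def2-SVP, in electronic energy in the gas phase, moves the barrier, counted from the separated molecules, by 0.8 kcal/mol: the two values count as about the same. Now the second: going from B3LYP-D3(BJ)/def2-SVP to PBE0-D3(BJ)/def2-TZVP//B3LYP-D3(BJ)/def2-SVP, in electronic energy in the gas phase, raises the barrier, counted from the separated molecules, by 4.2 kcal/mol. On to the third: going from B3LYP-D3(BJ)/def2-SVP to M06-2X/def2-TZVP//B3LYP-D3(BJ)/def2-SVP, in electronic energy in the gas phase, raises the barrier, counted from the separated molecules, by 6.5 kcal/mol. And the fourth: going from B3LYP-D3(BJ)/def2-SVP to ωB97X-D/6-311+G(d,p)//B3LYP-D3(BJ)/def2-SVP, in electronic energy in the gas phase, raises the barrier, counted from the separated molecules, by 6.1 kcal/mol.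

With the shifts on the board, how high does the barrier stand at each level? We write the geometry's own value at the top, where the calculation has a barrier of 6.9 kcal/mol in electronic energy above the separated molecules at B3LYP-D3(BJ)/def2-SVP in the gas phase. Next to it we write a barrier of 6.1 kcal/mol in electronic energy above the separated molecules at B3LYP-D3(BJ)/6-31G(d)//B3LYP-D3(BJ)/def2-SVP in the gas phase. The second level in our order gives a barrier of 11.1 kcal/mol in electronic energy above the separated molecules at PBE0-D3(BJ)/def2-TZVP//B3LYP-D3(BJ)/def2-SVP in the gas phase. Then comes a barrier of 13.4 kcal/mol in electronic energy above the separated molecules at M06-2X/def2-TZVP//B3LYP-D3(BJ)/def2-SVP in the gas phase. The final line of the column holds a barrier of 13.0 kcal/mol in electronic energy above the separated molecules at ωB97X-D/6-311+G(d,p)//B3LYP-D3(BJ)/def2-SVP in the gas phase.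

Now the two ends of the step: what separates the reactants from the product at these levels? Once again we begin at the geometry's own level, with a reaction energy of -48.1 kcal/mol in electronic energy between the separate, relaxed molecules of the two sides at B3LYP-D3(BJ)/def2-SVP in the gas phase. Our order of levels continues with a reaction energy of -49.3 kcal/mol in electronic energy between the separate, relaxed molecules of the two sides at B3LYP-D3(BJ)/6-31G(d)//B3LYP-D3(BJ)/def2-SVP in the gas phase. Beside it we put a reaction energy of -48.7 kcal/mol in electronic energy between the separate, relaxed molecules of the two sides at PBE0-D3(BJ)/def2-TZVP//B3LYP-D3(BJ)/def2-SVP in the gas phase. The next entry is a reaction energy of -45.9 kcal/mol in electronic energy between the separate, relaxed molecules of the two sides at M06-2X/def2-TZVP//B3LYP-D3(BJ)/def2-SVP in the gas phase. We close the column with a reaction energy of -47.7 kcal/mol in electronic energy between the separate, relaxed molecules of the two sides at ωB97X-D/6-311+G(d,p)//B3LYP-D3(BJ)/def2-SVP in the gas phase.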